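How high is the pass across this step, and what does the molecule look like at its top? The reaction as drawn is `CC(=O)OC[C:9](=[CH2:5])[CH2:3][N:6]=[N+:8]=[N-:4]>>CC(=O)OC[C:9]([CH2:5][N:4]=[N+:8]=[N-:6])=[CH2:3]`. As drawn, from left to right, this step is a [3,3]-sigmatropic shift of an allylic azide (Winstein rearrangement). The molecules on the two sides of this step are the same, though atoms have changed places: the step is degenerate.

Start with what the drawing demands. On the left, N6 is bonded to C3, and the chain N6, N8, N4 ends in N4, which carries the formal negative charge. On the right, N4 is bonded to C5, and N6 is the free end. So N4-C5 forms and N6-C3 breaks. In the carbon frame, C3-C9 rises to a double bond and C9-C5 drops to a single bond. C3 and C5 are both methylene ends; C9, between them, carries the side chain with the ester group. That chain stands on neither of the atoms that exchange a nitrogen.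

Several things have to be known. How stretched are the two carbon-nitrogen bonds at the saddle point? How far has each changed? What does the climb cost?

The optimised saddle point has 2.07 Å for N4-C5 and 2.09 Å for N6-C3 at the transition state. A length needs a reference, and the ends of the path supply it: N6-C3 measuring 1.48 Å at the reactant end of the path, and N4-C5 measuring 1.48 Å at the product end of the path.

Bond order is the second measure. Here, by bond order is meant the Wiberg bond order in the IAO basis, by charge the IAO charge, at B3LYP-D3(BJ)/def2-SVP. The two carbon-nitrogen contacts show a bond order of 0.38 for N4-C5 at the transition state and a bond order of 0.37 for N6-C3. How far has each travelled? N4-C5 stands at 40% of its change in bond order, and N6-C3 stands at 61% of its change in bond order. Where, then, does the saddle point lie between the two ends? The two forming and breaking bonds have made 50% of their change in bond order on average, and the transition state is central.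

The remaining bonds need checking too. In the carbon frame the saddle point has a bond order of 1.44 for C3-C9 at the transition state and a bond order of 1.44 for C9-C5. The azide chain is drawn with two double bonds on both sides, and the calculation has a bond order of 1.90 for N8-N4 and a bond order of 1.89 for N6-N8.

Does charge gather on the atoms that are joining? The calculation places -0.19 e on N4 at the reactant end of the path and -0.28 e on N4 at the transition state. Beside these stand -0.28 e on C5 at the reactant end of the path and -0.18 e on C5 at the transition state.

Does the path pause at a structure with one carbon-nitrogen bond gone and the other unmade? Along the path the bonds change in one stage.

Now the height of the pass. The setting, unless another is named: electronic energy, ωB97M-V/def2-TZVP//B3LYP-D3(BJ)/def2-SVP, the gas phase, with a barrier measured from the minimum at the reactant end of the path. Over this pass the calculation finds a barrier that comes to 27.5 kcal/mol in electronic energy above the minimum at the reactant end of the path at ωB97M-V/def2-TZVP//B3LYP-D3(BJ)/def2-SVP in the gas phase. Does a surrounding medium change the height? Going from the gas phase to the SMD (solvation model based on density) continuum model of acetonitrile at B3LYP-D3(BJ)/def2-SVP, in electronic energy, lowers the barrier, counted from the reactant at its lowest located minimum, by 2.0 kcal/mol. And where does the step end? It closes with a reaction energy that comes to 0.5 kcal/mol in electronic energy between the minima at the two ends of the path at ωB97M-V/def2-TZVP//B3LYP-D3(BJ)/def2-SVP in the gas phase.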